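Student: For this step, where does the transition state lie, and do the two new bonds form together?

Tutor: Let us begin with what the drawing holds: `COC[C:3]#[N+:1][S-:4].CS[CH:6]=[CH2:7]>>COC[C:3]1=[N:1][S:4][C@H:6](SC)[CH2:7]1`. On the left partner, C3 carries a methoxymethyl group and is joined by a triple bond to N1, which bears the formal positive charge. N1 is bonded to S4, the terminal atom, which bears the formal negative charge. The ether oxygen stands one carbon away from C3. On the other partner, C6 carries a methylthio group and one hydrogen, and a double bond joins it to C7, a methylene end. The sulfur of that group sits directly on C6.

The molecule on the right of the arrow holds a five-membered ring. In it, S4 is bonded to N1 and C6, and C7 is bonded to C6 and C3. Both groups keep their places, on C3 and on C6. Two bonds form, C3-C7 and S4-C6. C7-C6 drops to a single bond, and C3-N1 is drawn triple on the left and double on the right. The step drawn here, read from left to right, is a 1,3-dipolar cycloaddition of a nitrile sulfide to an alkene.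

Before we follow the path, a word on the numbers. Energies are given in electronic energy at B3LYP-D3(BJ)/def2-SVP in the gas phase, unless something else is named, and a barrier is counted from the complex of the two partners. Bond orders are Wiberg bond orders in the IAO basis.

Look at the atom pairs C3 and C7, and S4 and C6. 3% into the stretch of the path in which the bonds change, the electronic energy at B3LYP-D3(BJ)/def2-SVP in the gas phase stands at 4.3 kcal/mol above the complex of the two partners; C3-C7 is 2.57 Å long (bond order 0.07), S4-C6 is 3.24 Å long (0.05).

Where does the transition state lie? The transition state comes at 23% of the stretch of the path in which the bonds change. Judged by how far the bond changes have come, the transition state is early.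

How high is the barrier there? The calculation gives a barrier in electronic energy above the complex of the two partners at B3LYP-D3(BJ)/def2-SVP in the gas phase that comes to 7.6 kcal/mol. Beside it stands a barrier in electronic energy above the complex of the two partners at ωB97M-V/def2-TZVP//B3LYP-D3(BJ)/def2-SVP in the gas phase that comes to 12.1 kcal/mol.

Do the two new bonds change together or one after the other? Along the path S4-C6 lags behind C3-C7.

At what point does each bond reach the midpoint of its change? C3-C7 reaches half of its change at 32% of the stretch of the path in which the bonds change, and S4-C6 reaches half of its change at 52% of that stretch. The path runs in one stage.

Take C3-C7 and S4-C6 once more, near the close of the stretch. 98% into the stretch of the path in which the bonds change, the electronic energy at B3LYP-D3(BJ)/def2-SVP in the gas phase stands at 31.7 kcal/mol below the complex of the two partners; C3-C7 is 1.52 Å long (bond order 0.98), S4-C6 is 2.08 Å long (0.85). At 98% of that stretch the path is not yet at its end: the energy there lies 6.8 kcal/mol above the minimum at the product end of the path. The step comes out with a reaction energy of -38.5 kcal/mol in electronic energy between the minima at the two ends of the path at B3LYP-D3(BJ)/def2-SVP in the gas phase. On the same geometries the more reliable ωB97M-V/def2-TZVP gives this step a reaction energy of -47.2 kcal/mol.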